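In `CC[CH:6]=[C:4]=O` an ethyl group and a hydrogen sit on C6, the end carbon of the ketene unit, and the neighbouring C4 bears the oxygen. In `FC=[C:8]=[O:3]` C8 is double-bonded to O3, and the carbon next to C8 bears a fluorine and a hydrogen. The step as drawn is `CC[CH:6]=[C:4]=O.FC=[C:8]=[O:3]>>CC[C@@H:6]1[C:4](=O)[O:3]/[C:8]1=C/F`. The step drawn here, read from left to right, is a [2+2] cycloaddition of two ketenes to a 4-alkylidene beta-lactone (the diketene type). The new bonds are C6-C8 and C4-O3, while C6-C4 drops to a single bond and C8-O3 drops to a single bond. The product holds a four-membered ring.

The forecaster reasoned that C6 should attack C8, the nucleophilic end of one ketene meeting the electrophilic carbon of the other. It reasoned that the fluorine should make C8 more electrophilic and that the ethyl group should help as well. It expected C4-O3 to close then, with the oxygen attacking C4. The forecaster judged that the charge separation along the way should find no stabilisation around the molecules, and it expected the barrier to carry that cost. The forecaster argued that two new single bonds should outweigh the loss of two double bonds. It expected the four-membered ring with its carbonyl and exocyclic double bond to take back part of that gain, but it concluded that the reaction should still release energy.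

How high does the calculation place the saddle point? The level is ωB97M-V/def2-TZVP//B3LYP-D3(BJ)/def2-SVP in the gas phase and the energies are given in electronic energy, unless something else is named; a barrier is counted from the separated molecules. The calculation yields a barrier of 8.5 kcal/mol in electronic energy above the separated molecules at ωB97M-V/def2-TZVP//B3LYP-D3(BJ)/def2-SVP in the gas phase. The blind forecast of 28.0 kcal/mol for the barrier in electronic energy above the separated molecules at ωB97M-V/def2-TZVP//B3LYP-D3(BJ)/def2-SVP in the gas phase lies 19.5 kcal/mol over the calculated value.

The ladder of corrections starts with a barrier of 10.2 kcal/mol in electronic energy with zero-point energy above the separated molecules at ωB97M-V/def2-TZVP//B3LYP-D3(BJ)/def2-SVP in the gas phase. The enthalpy of activation adds to the electronic energy difference between saddle point and reactants the zero-point energy, the thermal energy of vibration, rotation and translation, and the pressure-volume term. The next rung is a barrier of 9.3 kcal/mol in enthalpy above the separated molecules at ωB97M-V/def2-TZVP//B3LYP-D3(BJ)/def2-SVP in the gas phase. Then comes a barrier of 23.1 kcal/mol in free energy (harmonic, 1 atm) above the separated molecules at ωB97M-V/def2-TZVP//B3LYP-D3(BJ)/def2-SVP in the gas phase. The treatment of the low modes enters with a barrier of 23.2 kcal/mol in free energy (low modes after Grimme, 1 atm) above the separated molecules at ωB97M-V/def2-TZVP//B3LYP-D3(BJ)/def2-SVP in the gas phase. The standard state is the final setting, and it brings a barrier of 21.2 kcal/mol in free energy (harmonic, 1 M) above the separated molecules at ωB97M-V/def2-TZVP//B3LYP-D3(BJ)/def2-SVP in the gas phase and a barrier of 21.3 kcal/mol in free energy (low modes after Grimme, 1 M) above the separated molecules at ωB97M-V/def2-TZVP//B3LYP-D3(BJ)/def2-SVP in the gas phase.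

The step leads to the four-membered ring, and the calculation assigns it a reaction energy of -39.4 kcal/mol in electronic energy between the minima at the two ends of the path at ωB97M-V/def2-TZVP//B3LYP-D3(BJ)/def2-SVP in the gas phase. The geometry method alone has a reaction energy of -37.0 kcal/mol in electronic energy between the minima at the two ends of the path at B3LYP-D3(BJ)/def2-SVP in the gas phase. A third figure for the step is a reaction energy of -42.2 kcal/mol in electronic energy between the separate, relaxed molecules of the two sides at ωB97M-V/def2-TZVP//B3LYP-D3(BJ)/def2-SVP in the gas phase. On the energy of the whole reaction, the blind forecast of -21.0 kcal/mol for the reaction energy in electronic energy between the separate, relaxed molecules of the two sides at ωB97M-V/def2-TZVP//B3LYP-D3(BJ)/def2-SVP in the gas phase lies 21.2 kcal/mol over the calculated value.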